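The bonds to make in `C[C:6]#[N+:1][N-:2]c1ccccc1.C[N:3]=[CH2:9]>>C[C:6]1=[N:1][N:2](c2ccccc2)[CH2:9][N:3]1C` are C6-N3 and N2-C9. As drawn, from left to right, this step is a 1,3-dipolar cycloaddition of a nitrile imine to an imine. The left-hand molecule, `C[C:6]#[N+:1][N-:2]c1ccccc1`, is an open chain: a methyl group on C6, a triple bond from C6 to N1, a single bond from N1 to N2, and a phenyl group on N2. N1 carries a formal plus charge and N2 a formal minus charge. The imine `[CH2:9]=[N:3]C` has a methyl group on N3 and a double bond from N3 to C9, a methylene end with two hydrogens. The product, `C[C:6]1=[N:1][N:2](c2ccccc2)[CH2:9][N:3]1C`, is a ring of five atoms in the order C6, N1, N2, C9, N3, and it is drawn with no formal charges. The new bond C6-N3 joins the methyl-bearing carbon of the nitrile imine to the imine nitrogen, and the new bond N2-C9 joins the phenyl-bearing nitrogen to the methylene carbon. No atom leaves either molecule, and no drawn link between two atoms is gone. What is gone is multiple bonding: C6-N1, triple on the left, is double in the product, and N3-C9 drops to a single bond. N3 now has three single bonds, to its methyl group, to C6 and to C9. By reaction energy is meant the difference between the separate, relaxed molecules of the two sides; one set of geometries, optimised at B3LYP-D3(BJ)/def2-SVP, serves both levels; the comparison is of electronic energies in the gas phase. From B3LYP-D3(BJ)/def2-SVP to ωB97M-V/def2-TZVP this step's reaction energy goes from -63.1 kcal/mol to -66.3 kcal/mol; the shift is -3.2 kcal/mol. Within the class, over 49 counted steps, the shift has its median at -3.0 kcal/mol; -4.9 kcal/mol to -1.7 kcal/mol holds eight of ten; this step, one of those counted, lies inside that span. On a further step of the class, take 3.0 kcal/mol off the value at B3LYP-D3(BJ)/def2-SVP, and the result estimates that step's reaction energy at ωB97M-V/def2-TZVP, give or take 1.9 kcal/mol, that span's farthest reach from its median; such a margin covers the move from one level to the other and says nothing of the error left at the second. Applied to this step, the rule turns -63.1 kcal/mol into -66.1 kcal/mol (less 3.0 kcal/mol), against -66.3 kcal/mol at ωB97M-V/def2-TZVP, 0.2 kcal/mol away, inside the margin.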